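The forecaster could see the structures, the bonds that change, the level of theory and the medium, but it could see no number of the calculation. The step is drawn as `O=[C:5]1[CH:8]=[C:7](Cl)[C@@H:3]1c1ccco1>>O=[C:5]=[CH:8]/[C:7](Cl)=[CH:3]/c1ccco1`. The step drawn here, read from left to right, is an electrocyclic ring opening of a cyclobutenone to a vinylketene. The reactant holds a four-membered ring with a carbonyl group in it. C5 is the carbonyl carbon, C8 bears one hydrogen, C7 bears the chlorine, and C3 bears the furyl group and one hydrogen. In the drawing, C5-C3 breaks, C7-C3 rises to a double bond, C5-C8 rises to a double bond, and C8-C7 drops to a single bond. No new bond appears between atoms that were unbonded in the reactant. The product is an open chain with the oxygen, C5 and C8 in a cumulated row. Its carbons run in the order C5, C8, C7, C3, with the chlorine still on C7 and the furyl group still on C3.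

From these structures the forecaster reasoned that the furyl group on C3 would donate into the growing pi system while C3 rehybridized. It expected the furyl group to rotate outward on leaving the ring. Such an outward-turning donor should bring the barrier a bit below that of the parent cyclobutenone. The forecaster assumed that the chlorine on C7 would have a weak effect on that barrier. At the transition state, C5-C3 should be stretched well beyond a single bond and should stay short of full separation. The forecaster judged that bond breaking and the shift of the pi bonds would have come about equally far at that point. In the forecaster's view the furyl group would extend the conjugation of the product. It reasoned that reactant and product would lie close in energy. The forecaster concluded that the transition state would be central.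

The stretching of the ring bond is the first thing to look at in the calculation. The optimised structures have C5-C3 at 1.59 Å at the reactant end of the path and C5-C3 at 2.11 Å at the transition state. The forecast of 2.10 Å for C5-C3 came out 0.01 Å too short, which counts as a hit. By bond order is meant the Wiberg bond order in the IAO basis, by charge the IAO charge, at B3LYP-D3(BJ)/def2-SVP. The two atoms of the breaking bond come next. C5 carries 0.38 e on C5 at the reactant end of the path and 0.40 e on C5 at the transition state. C3 carries -0.18 e on C3 at the reactant end of the path and -0.24 e on C3 at the transition state. Turning to the bonds themselves, the breaking bond has a C5-C3 bond order of 0.39, and C5-C3 has covered 57% of the way to its product bond order. The other three bonds have a C5-C8 bond order of 1.29, a C7-C3 bond order of 1.22 and a C8-C7 bond order of 1.44. On the look of the transition state: the blind forecast that the transition state would be central holds: this is a central transition state. The path has a single stage.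

The energies of the step remain. Energies are given in electronic energy at ωB97M-V/def2-TZVP//B3LYP-D3(BJ)/def2-SVP in the gas phase, unless something else is named, and a barrier is counted from the minimum at the reactant end of the path. Between the two structures the calculation gives a reaction energy of -3.2 kcal/mol in electronic energy between the minima at the two ends of the path at ωB97M-V/def2-TZVP//B3LYP-D3(BJ)/def2-SVP in the gas phase. For the climb to the transition state it finds a barrier in electronic energy above the minimum at the reactant end of the path at ωB97M-V/def2-TZVP//B3LYP-D3(BJ)/def2-SVP in the gas phase that comes to 22.1 kcal/mol. The blind forecast of 26.0 kcal/mol for the barrier in electronic energy above the minimum at the reactant end of the path at ωB97M-V/def2-TZVP//B3LYP-D3(BJ)/def2-SVP in the gas phase came out 3.9 kcal/mol too high.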